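`COc1cccc(/[C:5](C)=[S+:3]/[O-:4])c1.FC(F)(F)[C:2]#[CH:1]>>COc1cccc([C@:5]2(C)[S:3][O:4][C:2](C(F)(F)F)=[CH:1]2)c1`

`C/[C:5](C1CCCC1)=[S+:3]\[O-:4].FC(F)(F)[C:2]#[CH:1]>>C[C@:5]1(C2CCCC2)[S:3][O:4][C:2](C(F)(F)F)=[CH:1]1`

The two reactions drawn here belong to one class: read from left to right, each is a 1,3-dipolar cycloaddition of a sulfine (a thiocarbonyl oxide) to an alkyne.

What stays the same in both: the alkyne is a terminal one, with its hydrogen on C1 and the trifluoromethyl group on C2. The reacting unit of the sulfine is also shared. C5 is doubly bonded to S3, and O4 is singly bonded to S3; the drawing puts a formal positive charge on S3 and a formal negative charge on O4. C5 also carries a methyl group in each sulfine.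

In both reactions, C5-C1 forms and O4-C2 forms. No bond breaks in the drawing. C5-S3 drops to a single bond. C1-C2 is drawn triple in the alkyne and double in the product.

The one change is the second group on C5, which sits directly on an atom that gains a bond. The 3-methoxyphenyl member has a benzene ring bonded to C5 through one ring carbon, with the methoxy group meta to that carbon. The cyclopentyl member has a saturated five-membered carbon ring, also bonded to C5 through one ring carbon.

Each product contains a five-membered ring running C5, S3, O4, C2, C1 and back to C5. C2 carries the trifluoromethyl group and C1 its hydrogen. C5 is a stereocentre in each product, with S3, C1, the methyl group and the varied group as its four substituents.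

Every barrier below is an electronic energy at B3LYP-D3(BJ)/def2-SVP; two barriers that lie 1.0 kcal/mol or less apart count as too close to call; the two barriers have one kind of zero: the separated molecules; both media are asked on one set of geometries, optimised in the gas phase.

The 3-methoxyphenyl member's barrier stands at 10.0 kcal/mol and the cyclopentyl member's at 11.6 kcal/mol in the gas phase; the gap is 1.6 kcal/mol, and the lower barrier is the 3-methoxyphenyl member's.

In a conductor-like polarizable continuum model of toluene one finds a barrier of 11.2 kcal/mol for the 3-methoxyphenyl member and of 12.5 kcal/mol for the cyclopentyl member, a gap of 1.3 kcal/mol with the 3-methoxyphenyl member as the lower.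

From the gas phase to the conductor-like model of toluene the 3-methoxyphenyl member's barrier moves by +1.2 kcal/mol and the cyclopentyl member's by +0.9 kcal/mol; the gap, the cyclopentyl member's barrier less the 3-methoxyphenyl member's, goes from +1.6 kcal/mol to +1.3 kcal/mol: a move of 0.3 kcal/mol.

With 562 pairs of 457 reactions of this class counted, the sizes of the moves have these medians: 1.6 kcal/mol for a barrier, 0.2 kcal/mol for a gap; for eight of ten gaps the move is 0.5 kcal/mol or less; the order that is called in the gas phase, in 276 pairs, stands in the conductor-like model of toluene in 243, is turned round in none and is too close to call in 33; the count holds this pair too.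

Where a further pair of the class comes in, the gap in the gas phase stands for the gap in the conductor-like model of toluene, give or take 0.5 kcal/mol in eight cases of ten; the barriers themselves move at least twice as far: 1.6 kcal/mol in the median against 0.2 kcal/mol; how true the continuum model is lies outside these numbers.

The gap of this pair moves by 0.3 kcal/mol, which lies within the 0.5 kcal/mol of eight in ten; the order of the two holds, with the 3-methoxyphenyl member the lower in the gas phase as in the conductor-like model of toluene.

How often such an estimate holds was counted on some computed cases of the class; for further cases it may hold less often.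

Oxidised sulfur needs a larger basis than def2-SVP. Outside that comparison, on the same geometries, the more reliable ωB97M-V/def2-TZVP gives gas-phase barriers of 18.9 kcal/mol for the 3-methoxyphenyl member and 21.2 kcal/mol for the cyclopentyl member.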